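What did the forecaster think on seeing the two structures? The forecaster pictured an unsaturated ketone being folded into a three-membered ring that carries the carbonyl group. It reasoned that the product should be much less stable than the reactant. The forecaster argued that the reactant would have its carbonyl group and its alkene conjugated, and that the product would give this up while paying the price of a small ring.

What do the drawn structures themselves say? The reactant is `C[C:7]([C:2](=O)[CH2:5]C)=[CH2:8]` and the product is `C[C:7]1([CH2:5]C)[C:2](=O)[CH2:8]1`. C5-C7 forms. C2-C8 forms and closes the ring of C7, C2 and C8. C5-C2 breaks. The reacting atoms C5, C2, C7 and C8 make a ring of four atoms at the transition state.

What did the forecaster conclude about the look of the transition state? The forecaster pictured a stretched, bridged arrangement in which C5 would sit between C2 and C7. It reasoned that a product so much less stable should give a saddle point near the product in geometry, so the transition state was expected to be late. C2-C8 was expected to be short already, and C5-C2 was expected to be stretched substantially.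

What did the forecaster conclude about the barrier? The forecaster judged that the methyl group on C7 and the migrating ethyl group would help only a little. The barrier was expected to be above that of ordinary pericyclic steps.

Where do the three changing distances stand in the calculation? The saddle point shows lengths of 2.04 Å for C5-C7 and 2.41 Å for C2-C8 and 2.22 Å for C5-C2 at the transition state. On the two forming bonds: C5-C7 at the transition state, 2.04 Å, is shorter than C2-C8, 2.41 Å.

How far has each bond changed there? A word on terms comes in here: by bond order is meant the Wiberg bond order in the IAO basis, by charge the IAO charge, at B3LYP-D3(BJ)/def2-SVP on the data set's geometries. On the breaking bond: C5-C2 has made 69% of its change in bond order at the transition state. On the two forming bonds: C5-C7 has made 38% of its change in bond order, and C2-C8 has made 18% of its change in bond order. The calculation also gives a bond order of 1.36 for C7-C8. Over all three: on average the three forming and breaking bonds stand at 42% of their change in bond order.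

How are the energies counted? The convention is this: barriers are counted from the reactant as the data set optimised it on its own; unless something else is named they are given in electronic energy, in the gas phase, at B3LYP-D3/TZVP. Bond orders and charges are ours, at B3LYP-D3(BJ)/def2-SVP on the geometries of the RGD1 data set; the energies are that set's own, at B3LYP-D3/TZVP; the set assigned the saddle point to this reaction with a trained classifier, and it reports no path followed from it at a DFT level.

How high is the climb? The calculation gives an 88.8 kcal/mol barrier in electronic energy at B3LYP-D3/TZVP in the gas phase (above the reactant as the data set optimised it on its own). For the two sides it gives a reaction energy in electronic energy at B3LYP-D3/TZVP in the gas phase (between the molecules of the two sides, each as the data set optimised it on its own) that comes to 26.3 kcal/mol. For the way back it gives a reverse barrier of 62.5 kcal/mol in electronic energy at B3LYP-D3/TZVP in the gas phase (above the product as the data set optimised it on its own).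

What became of each item of the forecast? On the ring-closing bond: the blind forecast of 1.75 Å for C2-C8 at the transition state is 0.66 Å shorter than the calculated value. On the breaking bond: the forecast of 1.95 Å for C5-C2 is 0.27 Å shorter than the calculated value. On the position of the saddle point: the blind forecast that the transition state would be late does not hold: this is a central transition state. On the barrier: the blind forecast of 65.0 kcal/mol for the barrier in electronic energy at B3LYP-D3/TZVP in the gas phase (above the reactant as the data set optimised it on its own) lies 23.8 kcal/mol under the calculated value.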